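`C[Si:7](C)(C)[CH2:5][C:8](C1CC1)=[O:6]>>C[Si:7](C)(C)[O:6][C:8](C1CC1)=[CH2:5]`

`CCO[C:8](=[O:6])[CH2:5][Si:7](C)(C)C>>CCO[C:8]([O:6][Si:7](C)(C)C)=[CH2:5]`

Read from left to right, both reactions drawn here are of one class: each is a 1,3-shift of a silyl group from carbon to oxygen.

Both reactions share one frame: a trimethylsilyl group with its silicon atom Si7 on the methylene carbon C5, and C5 bonded to the carbonyl carbon C8, which carries the carbonyl oxygen O6. The cyclopropyl member starts from a ketone, the ethoxy member from the ethyl ester of trimethylsilylacetic acid. In each reaction the Si7-O6 bond forms and the Si7-C5 bond breaks. C5-C8 rises to a double bond, and C8-O6 drops to a single bond. The one group that is changed stands on C8, the atom between C5 and O6; C8 itself neither forms nor breaks a bond, and the group is thus next to both atoms that exchange the silicon. In the cyclopropyl member that group is a ring of three carbon atoms, joined through one of them; in the ethoxy member it is an ethyl group joined through its own oxygen atom. The product of the cyclopropyl member is a silyl enol ether, with a terminal methylene group C5 on C8. The product of the ethoxy member is a silyl ketene acetal, in which C8 bears two oxygen atoms.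

At 1.0 kcal/mol or less a gap counts as too close to call; one set of geometries, from the gas phase, serves both media; both members' barriers are counted from the reactant at its lowest located minimum; electronic energy and the level B3LYP-D3(BJ)/def2-SVP apply to every barrier here.

The cyclopropyl member comes to a barrier of 34.1 kcal/mol in the gas phase, the ethoxy member to one of 40.0 kcal/mol: the cyclopropyl member has the lower barrier, by 5.9 kcal/mol.

For the cyclopropyl member the barrier in a conductor-like polarizable continuum model of acetonitrile is 35.9 kcal/mol, for the ethoxy member it is 41.4 kcal/mol: the two lie 5.5 kcal/mol apart, and the cyclopropyl member has the lower barrier.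

With the change of medium the cyclopropyl member's barrier moves by +1.8 kcal/mol and the ethoxy member's by +1.4 kcal/mol: the gap (the ethoxy member's barrier less the cyclopropyl member's) goes from +5.9 kcal/mol to +5.5 kcal/mol and so moves by 0.4 kcal/mol.

For the 196 pairs counted in this class, which 185 reactions make up, by size, the median move is 0.8 kcal/mol for a barrier and 0.5 kcal/mol for a gap, and eight gaps of ten move by 0.9 kcal/mol or less; of the 127 pairs whose gap is called in the gas phase, the order in the conductor-like model of acetonitrile is the same in 114, the reverse in none and too close to call in 13; this pair is one of those counted.

With a further pair of the class in view, the gap in the conductor-like model of acetonitrile is estimated as the gap in the gas phase, plus or minus 0.9 kcal/mol in eight cases of ten; a barrier by itself moves by 0.8 kcal/mol in the median, more than a gap (0.5 kcal/mol) but less than twice as far; how true the continuum model is lies outside these numbers.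

This pair's own move of the gap, 0.4 kcal/mol, lies within the 0.9 kcal/mol that covers eight cases of ten; the order of the two holds, with the cyclopropyl member the lower in the gas phase as in the conductor-like model of acetonitrile.

How often such an estimate holds was counted on some computed cases of the class; for further cases it may hold less often.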